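How high is the barrier for `O=[C:2]1[CH:3]=[CH:5][C@@:9]1(F)c1ccoc1>>O=[C:2]=[CH:3]/[CH:5]=[C:9](/F)c1ccoc1`, and which bonds have to be made and broken on the way there?

Take the bonds. Of bonds to be made between atoms still apart there are none, and the one to be broken is C2-C9. The step drawn here, read from left to right, is an electrocyclic ring opening of a cyclobutenone to a vinylketene.

Look at the reactant. Its four-membered ring runs C2, C3, C5, C9 and back to C2. C2 is the carbonyl carbon, with its oxygen outside the ring, and its ring neighbours are C3 and C9. C3 and C5 are joined by the ring's double bond, and each of them carries one hydrogen. C9 is the saturated ring carbon: beyond its two ring bonds, to C2 and C5, it holds a fluorine and a furan ring, attached through a furan carbon that is not bonded to the furan oxygen. With four different groups on it, C9 is a stereocentre, and the drawing specifies its configuration.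

Three further bonds change their order. C2-C3 rises to a double bond. C5-C9 rises to a double bond. C3-C5 drops to a single bond.

With C2-C9 lost, the four-membered ring is open, and the four atoms form a chain from C2 to C9. New in the product are the ketene unit at one end, where C2 bears its oxygen and a double bond to C3, and a carbon-carbon double bond at the other, where C9 bears the fluorine and the furan ring and is a stereocentre no more. As drawn, the fluorine on C9 stands trans to C3 across C5-C9. The furan ring is the same on both sides of the arrow.

Counted from the minimum at the reactant end of the path: electronic energies, gas phase, geometries from B3LYP-D3(BJ)/def2-SVP throughout. At M06-2X/def2-TZVP this step's barrier is 25.5 kcal/mol, at ωB97M-V/def2-TZVP 26.7 kcal/mol: a move by +1.2 kcal/mol. Of its class 91 steps are computed alike: for them that move has a median of +0.9 kcal/mol, and eight of ten lie between +0.6 kcal/mol and +1.5 kcal/mol: this step lies inside that span. For a next step of this class computed alike: add the class's median to the barrier at M06-2X/def2-TZVP and allow for 0.6 kcal/mol: so near the sum came to the barrier at ωB97M-V/def2-TZVP in eight of ten or more of these steps. Held against this step: the sum, 26.4 kcal/mol, lies 0.3 kcal/mol from the barrier at ωB97M-V/def2-TZVP, 26.7 kcal/mol: inside the allowance.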